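`C[C:8]([CH3:5])=[CH:10][N-:1][N+:4]#[C:9]C1CC1`

H5-C9 has to be made and H5-C5 has to be broken: you see both in `C[C:8]([CH3:5])=[CH:10][N-:1][N+:4]#[C:9]C1CC1>>C[C:8](=[CH2:5])/[CH:10]=[N:1]\[N:4]=[CH:9]\C1CC1`. The step drawn here, read from left to right, is a [1,6] shift of hydrogen from a methyl group, cis to the dipole on the far carbon of the vinyl group, to the nitrile carbon of an N-vinyl nitrile imine, giving an azine. This shift is one of two rival steps of this nitrile imine, and this calculation does not show it to beat the other, ring closure to a 4H-pyrazole. What do you have on the left? You have an open chain with formal charges on its two nitrogens: N1 carries the minus, N4 the plus. C10 is bonded to N1, carries one hydrogen, and has its double bond to C8. C8 bears two methyl groups; C5 is the carbon of one of them, with H5 among its three hydrogens. N4 is triple-bonded to C9, and C9 carries a cyclopropyl ring and no hydrogen. And on the right? You have a neutral azine, with no formal charge on any atom. Which other bonds differ in the drawing? C5-C8 rises to a double bond, and C5 becomes a methylene end with two hydrogens. C8-C10 drops to a single bond, and C10-N1 rises to a double bond. N4-C9 is drawn triple on the left and double on the right. C9 now bears the former H5 beside its cyclopropyl ring. Across C10-N1 the drawing places C8 and N4 cis, and across N4-C9 it places N1 and the cyclopropyl ring trans. The comparison is of electronic energies in the gas phase; both levels are run on one set of geometries, from B3LYP-D3(BJ)/def2-SVP; reaction energies are differences between the reactant and the product, each at its lowest located minimum. The reaction energy of this step is -21.3 kcal/mol at M06-2X/def2-TZVP, -24.2 kcal/mol at ωB97M-V/def2-TZVP: the reaction energy shifts by -2.9 kcal/mol. Within the class, over 99 counted steps, the median shift is -3.7 kcal/mol, with eight of ten between -5.1 kcal/mol and -2.9 kcal/mol; among those counted, this step lies at the upper end of that span. Given a further step of the class, take 3.7 kcal/mol off its reaction energy at M06-2X/def2-TZVP to estimate the one at ωB97M-V/def2-TZVP; 1.4 kcal/mol is the margin (how far that span reaches from its median); such a margin covers the move from one level to the other and says nothing of the error left at the second. On this step: -21.3 kcal/mol less 3.7 kcal/mol gives -25.0 kcal/mol; the value computed at ωB97M-V/def2-TZVP is -24.2 kcal/mol; the two values lie 0.8 kcal/mol apart, inside the margin; if the 3.7 kcal/mol is left out, the gap comes to 2.9 kcal/mol.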